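The part that moves is the bond from a carbonyl carbon to a nitrogen, and your question, what each turn costs, comes down to that bond. Take the first molecule, compound P: `c12nc(N3C[C@@H](N)CC3)c(cc1c([c:6]([C:1](=[O:2])[N:4]([CH2:3]CC(C)C)[CH3:5])cn2)O)F`. Take the second, compound Q: `[CH3:9][N:7]([C:8](=[O:10])[CH3:12])[CH2:11][C@H]1c2c(cc(S(c3cc(F)ccc3)(=O)=O)cc2)CCC1`. The neural network potential OrbMol v2 provided the coordinates and energies. Look at the drawings before any figure. Each shows a turn around the bond from carbon to nitrogen in a tertiary amide. One drawing serves for both the start and the end of each path, with every bond kept.

Around the moving bond the two look alike in several ways. Each nitrogen carries a methyl group, C5 on N4 and C9 on N7, and each also carries a methylene carbon, C3 and C11, that leads away into the rest of the molecule. Each carbonyl carbon holds its oxygen, O2 on C1 and O10 on C8. The main difference sits on the carbonyl side. C1 holds C6, a member of an aromatic ring that is fused to a second aromatic ring, with a hydroxy group on the neighbouring ring carbon. C8 holds only methyl C12. On the nitrogen side, C3 opens a branched alkyl chain, while C11 hangs from a saturated ring fused to a benzene ring that carries the sulfonyl group.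

Start with the aromatic amide and follow the atoms around the bond. C3 and C5 of compound P trade places: C3 is on the side of O2 in the form it leaves, C5 in the form it reaches. C1-N4 of compound P reads 1.43 Å at the saddle point, against 1.35 Å in the form it leaves and 1.36 Å in the form it reaches. A turn about C1-C6 of compound P comes with the motion.

Now run the same reading on the other amide. C11 and C9 of compound Q trade places: C11 is on the side of O10 in the form it leaves, C9 in the form it reaches. In the form it leaves the torsion O10-C8-N7-C9 of compound Q is about 175°, at the transition state 70°, in the form it reaches about 0°. At the transition state the torsion angle O10-C8-N7-C11 of compound Q comes to -69°; it is about 5° in the form it leaves and about -175° in the form it reaches. At the saddle point C11 and C9 of compound Q straddle the carbonyl plane and lean toward O10. C8-N7 of compound Q reads 1.44 Å at the transition state, against 1.37 Å in the form it leaves and 1.37 Å in the form it reaches. Look past the axis to the atoms at either end of it. The sum of the three bond angles at N7 of compound Q goes from 359° in the form it leaves to about 345° in the transition structure and to 360° in the form it reaches. In the form it leaves C8-O10 of compound Q is 1.22 Å, at the saddle point 1.20 Å, in the form it reaches 1.22 Å. At the transition state C8-C12 of compound Q comes to 1.50 Å; it is 1.51 Å in the form it leaves and 1.51 Å in the form it reaches.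

Now for the cost itself. Gas-phase electronic energy is meant, counted from the starting minimum. The paths give a barrier of 13.2 kcal/mol for compound P and a climb of 20.1 kcal/mol to the saddle point for compound Q. Each barrier comes from one starting conformer only. Then compare the ends of each path. Counted from the start, the final form of compound P is 1.0 kcal/mol higher. End minus start of compound Q is 0.9 kcal/mol, too little to call one the lower. Keep the bookkeeping in view as well. Each molecule has a single computed transition state here, and more may exist. Which molecule gets over the top at the smaller cost? Compound P passes over a barrier 6.9 kcal/mol lower than that of compound Q. Look back at the drawings: the carbonyl carbon carries an aromatic ring in one and a methyl group in the other, and the groups on each nitrogen differ too. These are different molecules, so a gap in barrier need not come from the axis alone. One last note concerns where all these figures come from. The potential aims to copy ωB97M-V/def2-TZVPD.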